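Let us start at the whiteboard with two drawings. `CC1=C[CH:5]([C-:6]=[NH2+:12])[C:10](=O)N1>>Cc1c[cH:5][c:6]([NH2:12])[c:10](=O)[nH]1` is the first reaction, and `C/[N:2]=[O+:8]/[CH2-:4].O=[CH:3][CH3:9]>>C[N:2]([O:8][CH2:4][CH3:9])[CH:3]=O` is the second reaction. Do the two barriers keep their order and their distance from one another when we walk from electronic energy to free energy?

We leave the question open and read the structures. The first reaction starts from a single molecule, `CC1=C[CH:5]([C-:6]=[NH2+:12])[C:10](=O)N1`. Its ring has five members: a carbon that bears a methyl group, a ring carbon double-bonded to it, a saturated carbon, a carbonyl carbon and a nitrogen with one hydrogen. We have a cyclic amide, then, with a carbon-carbon double bond beside the nitrogen. The saturated ring carbon is C5, and the carbonyl carbon next to it is C10. C5 carries one hydrogen and a side chain of two atoms outside the ring. The side chain begins with C6, drawn with a formal negative charge and with no hydrogen. It ends with N12, drawn with two hydrogens and a formal positive charge, and a double bond joins the two.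

What has to happen to reach `Cc1c[cH:5][c:6]([NH2:12])[c:10](=O)[nH]1`? C10-C5 breaks and C10-C6 forms. The carbonyl carbon lets go of one carbon and takes hold of that carbon's neighbour, and C6 is taken into the ring. C6-N12 drops to a single bond, and C6-C5 gains double-bond character. The product ring has six members and is drawn aromatic: a pyridone, with its methyl group still next to the ring nitrogen. N12 ends as an amino group on C6, beside the carbonyl carbon C10, and the formal charges are gone. At the transition state, three of the four labelled atoms form a ring, and a bond that changes lies outside it.

The second reaction brings together `C/[N:2]=[O+:8]/[CH2-:4]` and `O=[CH:3][CH3:9]`. The former is an open chain: a methyl group on N2, a double bond from N2 to O8, and a methylene end, C4, on O8. O8 is drawn with a formal positive charge and C4 with a formal negative one. The other molecule is acetaldehyde, with the aldehyde carbon C3 and the methyl carbon C9. C9-C3 breaks, C4-C9 forms and N2-C3 forms. The methyl group leaves the carbonyl carbon for the methylene end, and the formyl group that remains goes to the nitrogen. The product `C[N:2]([O:8][CH2:4][CH3:9])[CH:3]=O` is a formamide whose nitrogen N2 bears the methyl group, the formyl carbon C3 and an ethoxy group built from O8, C4 and C9. The link from nitrogen to oxygen is now drawn single, and here too the formal charges are gone.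

Where are the two drawings alike? In both, a carbon with a formal negative charge sits next to a heteroatom with a formal positive charge at the start, and both products are drawn without charges. In both, a carbonyl carbon gives up a bond to carbon and keeps its oxygen. Where do they part? One drawing has a ring that changes its size, the other has open chains throughout. The new partner of the carbonyl carbon is a carbon in one drawing and a nitrogen in the other. One bond forms in the first reaction, and two bonds form in the second reaction.

For the bookkeeping that comes next, the second reaction starts from two molecules, the first reaction from one; in neither is a hydrogen among the atoms whose bonds form or break. Now we need energies, and a convention for them.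

The first reaction's barriers are counted from the minimum at the reactant end of the path, the second's from the separated molecules; all stand at ωB97M-V/def2-TZVP on geometries from B3LYP-D3(BJ)/def2-SVP in the gas phase. Zero-point and thermal terms come from the frequencies at B3LYP-D3(BJ)/def2-SVP, at 298.15 K. From electronic energy to free energy, the first reaction's barrier in kcal/mol reads 27.7, 26.2 (zero-point energy added), 26.1 (enthalpy), 26.7 (free energy, harmonic, 1 atm), 26.5 (free energy, low modes after Grimme, 1 M). For the second reaction, in kcal/mol: 26.2 in electronic energy, 28.4 with zero-point energy, 27.3 as an enthalpy, 41.1 as a free energy (harmonic, 1 atm), 39.2 as a free energy (low modes after Grimme, 1 M).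

What does the zero-point energy do to each barrier? In the calculation, adding zero-point energy moves the first reaction's barrier by -1.5 kcal/mol and the second reaction's by +2.2 kcal/mol: the first reaction's step is the lower by 3.7 kcal/mol. Which step of each walk is the one to watch? Along the five entries, the largest single step in size is zero-point energy in the first reaction, -1.5 kcal/mol, and the entropy term in the second, +13.8 kcal/mol. That turns us to the step from enthalpy to free energy. Computed side by side, going from enthalpy to free energy (harmonic, 1 atm) moves the second reaction's barrier by +13.8 kcal/mol and the first reaction's by +0.6 kcal/mol: the second reaction's step is the higher by 13.2 kcal/mol. One further entry involves the standard state. At 298.15 K a move of the standard state from 1 atm to 1 M takes 1.9 kcal/mol (RT ln 24.46) off a free-energy barrier where two molecules become one saddle point, as in the second reaction; where one species goes in, as in the first reaction, it changes nothing. Now back to the question on the board. From one end of the walk to the other, the first reaction's barrier is the higher by 1.5 kcal/mol in electronic energy and the lower by 12.7 kcal/mol in free energy (low modes after Grimme, 1 M): the two have changed places. How does this pair stand among others of its kind? Among the computed pairs, the step from enthalpy to free energy is the higher for the reaction from two molecules, as in 100 of 100 pairs of this kind. Where two molecules must meet, the saddle point has less freedom of motion than the separate molecules; the entropy lost, times the temperature, adds to the free-energy barrier.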